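I start with what is drawn. The nitro member is drawn as `Fc1cccc([N:6]=[N+:4]=[N-:5])c1.O=[N+]([O-])[CH:2]=[CH2:1]>>O=[N+]([O-])[C@H:2]1[N:5]=[N:4][N:6](c2cccc(F)c2)[CH2:1]1`. The azide is `[N-:5]=[N+:4]=[N:6]c1cccc(F)c1`, with its aryl ring on N6 and a fluorine on that ring. Its partner is `[CH2:1]=[CH:2][N+](=O)[O-]`, a terminal alkene with C1 as the methylene end and C2 as the carbon that bears the group. In the cyanomethyl member the azide stays and the partner becomes `[CH2:1]=[CH:2]CC#N`. One thing changes: the group on C2. Two bonds form, N6-C1 and N5-C2. The product ring holds five atoms: C1, C2, N5, N4 and N6. In the nitro member the nitrogen of the group is bonded straight to C2, so the change sits right on a reacting atom. In the cyanomethyl member a methylene carbon stands between C2 and the cyano group.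

What would that do? The forecaster reasoned that the nitro group would pull electron density out of the double bond. It reasoned that the alkene's empty orbital would drop in energy and, mistakenly, that C2 would turn strongly electrophilic, when in fact the nitro group makes the far carbon, C1, the electrophilic end. The forecaster expected the cyano group to act only mildly through the saturated carbon. The forecaster concluded that the nitro member would have the lower barrier, and it guessed a figure for the gap.

Unless something else is named, barriers are counted from the separated molecules and given in electronic energy, in the gas phase, at ωB97M-V/def2-TZVP//B3LYP-D3(BJ)/def2-SVP. The blind forecast that the nitro member would have the lower barrier holds: the barrier in electronic energy above the separated molecules at ωB97M-V/def2-TZVP//B3LYP-D3(BJ)/def2-SVP in the gas phase for the nitro member, 15.9 kcal/mol, is lower than that for the cyanomethyl member, 18.4 kcal/mol. On the size of the gap, the blind forecast of 5.5 kcal/mol for the gap by which the nitro member would lie below the other, both barriers taken in electronic energy above the separated molecules at ωB97M-V/def2-TZVP//B3LYP-D3(BJ)/def2-SVP in the gas phase, came out 3.0 kcal/mol too large. I write the plain difference down and hold on to it: the barrier in electronic energy above the separated molecules at ωB97M-V/def2-TZVP//B3LYP-D3(BJ)/def2-SVP in the gas phase of the nitro member lies 2.5 kcal/mol below that of the cyanomethyl member. One more look at the same two barriers: the barrier in electronic energy above the separated molecules at B3LYP-D3(BJ)/def2-SVP in the gas phase for the cyanomethyl member, 12.3 kcal/mol, is higher than that for the nitro member, 10.8 kcal/mol.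

I turn to the transition states and take the bonds one at a time. Charges are IAO charges and bond orders are Wiberg bond orders in the IAO basis, at B3LYP-D3(BJ)/def2-SVP. The transition state is early in both members. The group stands on C2. I ask about N5-C2 now. N5-C2 at the transition state of the nitro member, 2.20 Å, is longer than that bond at the transition state of the cyanomethyl member, 2.13 Å. The other forming bond is N6-C1, at the methylene end. N6-C1 at the transition state of the nitro member, 2.04 Å, is shorter than that bond at the transition state of the cyanomethyl member, 2.13 Å. I now set the two bonds side by side inside one member at a time. I take the nitro member. N6-C1 at the transition state of the nitro member, 2.04 Å, is shorter than N5-C2, 2.20 Å. Now the cyanomethyl member. N6-C1 at the transition state of the cyanomethyl member, 2.13 Å, and N5-C2, 2.13 Å, are about the same.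

I commit to those four lengths and move on to charges. The atoms I check are N5 and C1. The charge on N5 at the transition state of the cyanomethyl member, -0.16 e, is more negative than that at the transition state of the nitro member, -0.12 e. Next, the charge on C1 at the transition state of the nitro member, -0.22 e, is more positive than that at the transition state of the cyanomethyl member, -0.25 e. The two members are about the same in the charge on N6 and the charge on C2, all at the transition state.

Where does the step end? The reaction energy in electronic energy between the separate, relaxed molecules of the two sides at ωB97M-V/def2-TZVP//B3LYP-D3(BJ)/def2-SVP in the gas phase for the nitro member, -29.1 kcal/mol, is higher than that for the cyanomethyl member, -31.4 kcal/mol.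

One question remains. And the N5-C2 distance at the transition state: does it go with the barrier in this pair?

In this pair the lower barrier in electronic energy above the separated molecules at ωB97M-V/def2-TZVP//B3LYP-D3(BJ)/def2-SVP in the gas phase goes with the longer N5-C2 distance at the transition state.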